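Look at the step on the board: `C[Si](C)(C)[C@@:9]1(C)[CH:6]=[CH:5][CH2:1]1>>C[Si](C)(C)/[C:9](C)=[CH:6]\[CH:5]=[CH2:1]`.

Which bonds have to be made and broken? C9-C1 breaks, and it is the one bond that is lost. No bond forms between atoms that were apart. The rest is a change of order among atoms already joined: C9-C6 rises to a double bond, C5-C1 rises to a double bond, and C6-C5 drops to a single bond.

Now read the left side. What do you see? A cyclobutene: a ring of four carbons, C9, C6, C5 and C1, with its one double bond between C6 and C5. C1 is a methylene carbon, with two hydrogens. C9 is a stereocentre, and besides its two ring bonds it bears a methyl group and a trimethylsilyl group.

What do you get on the right? The ring has opened, and you have a chain running C9, C6, C5, C1. Count the double bonds: one on the left, two on the right, so the product is a diene. C1 is its methylene end, and C9 is the end that carries the methyl and trimethylsilyl groups. Both groups stay on C9, and their bonds to it appear unchanged on the two sides of the arrow. And the stereocentre? C9 is a carbon of a double bond on the right, so that stereocentre is gone. The product has a defined double-bond geometry in its place: as drawn, the trimethylsilyl group on C9 stands on the same side of the C9-C6 double bond as C5, and the methyl group stands on the opposite side. You have one molecule on the left and one on the right, with no partner to keep track of.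

Each number in a solvent rests on single points at the gas-phase geometries, in electronic energy at B3LYP-D3(BJ)/def2-SVP, and is set against the gas phase; the barrier is counted from the minimum at the reactant end of the path; up to 0.5 kcal/mol counts as about the same. The calculation gives this ring opening a barrier of 29.0 kcal/mol in the gas phase. The conductor-like model lowers the barrier by 0.1 kcal/mol in acetonitrile and leaves it unchanged to the tenth of a kcal/mol in toluene: both count as about the same as in the gas phase. SMD raises the barrier by 0.2 kcal/mol in acetonitrile and raises it by 0.4 kcal/mol in toluene: both count as about the same as in the gas phase. Which of the two continuum models is used, the conductor-like one or SMD, moves the barrier by no more than 0.5 kcal/mol for either solvent. By charge is meant the IAO charge. The labelled atoms are the four ring carbons of the drawn cyclobutene, C9, C6, C5 and C1: C9-C1 breaks, C9-C6 and C5-C1 each rise to a double bond, and C6-C5 drops to a single bond. At the transition state the labelled atoms bear about as much charge, signs aside, as at the reactant end of the path. Take 100 steps computed alike whose labelled atoms bear about as much charge, signs aside, at the transition state: acetonitrile in the conductor-like model lowers the barrier in 51 of them, leaves it about the same in 33 and raises it in 16; this step is among the 33 with about the same barrier; in SMD acetonitrile leaves this step's barrier about the same.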